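Question: for the ring closure `CN1C[CH:4]=[C:3](N)[N:2]=[C:7]1C>>CN1C[CH:4]2[C:7]1(C)[N:2]=[C:3]2N`, how high is the barrier, how long is the new bond at the saddle point, and where on the path does the saddle point lie?

The forecaster could see the two structures, the list of bonds that change, the level of theory and the medium. It could see no energy, no length and no bond order from the calculation.

The reactant `C[C:7]1=[N:2][C:3](N)=[CH:4]CN1C` is a six-membered ring that holds two double bonds, one at C3-C4 and one at C7-N2. In the product `CN1C[CH:4]2[C:3](N)=[N:2][C:7]21C` the bond C7-C4 forms across this ring. C3-C4 drops to a single bond. C3-N2 rises to a double bond. C7-N2 drops to a single bond. The four reacting atoms C7, N2, C3 and C4 make up a four-membered ring in the product, and no bond of the reactant breaks.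

The forecaster reasoned that two fused four-membered rings should be costly to build. It reasoned that the closure would also give up the conjugation of the ring's double bonds, so the product should lie above the reactant and the barrier should be high. The forecaster thought that the amino group on C3 and the nitrogen atoms would polarize the system and should ease the closure somewhat. The forecaster argued that a transition state on the way to such a product should look like that product, and that the new bond should already be fairly short there.

Now the calculation, geometry before energy. At the saddle point it gives C7-C4 at 2.06 Å at the transition state, and the finished bond stands as C7-C4 at 1.56 Å at the product end of the path. A word on the measures of bonding: the bond orders are of Wiberg's kind, in the IAO basis and the charges are IAO charges, at B3LYP-D3(BJ)/def2-SVP. The calculation gives a C7-C4 bond order of 0.49 at the transition state, and C7-C4 has covered 49% of the way to its product bond order. Around the rest of the four-membered ring it gives a C3-C4 bond order of 1.11, a C3-N2 bond order of 1.52 and a C7-N2 bond order of 1.09. On the course of the changes, along the path the bonds change in one stage. The two carbon atoms that join carry -0.39 e on C4 at the transition state and 0.34 e on C7.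

For the energies a convention is needed: energies are given in electronic energy at ωB97M-V/def2-TZVP//B3LYP-D3(BJ)/def2-SVP in the gas phase, unless something else is named, and a barrier is counted from the minimum at the reactant end of the path. The calculation gives a 55.6 kcal/mol barrier in electronic energy above the minimum at the reactant end of the path at ωB97M-V/def2-TZVP//B3LYP-D3(BJ)/def2-SVP in the gas phase. For the step from end to end it gives a reaction energy of 34.7 kcal/mol in electronic energy between the minima at the two ends of the path at ωB97M-V/def2-TZVP//B3LYP-D3(BJ)/def2-SVP in the gas phase.

The verdicts come item by item. On the length of the new bond: the blind forecast of 2.15 Å for C7-C4 at the transition state came out 0.09 Å too long, which counts as a hit. On the place of the saddle point along the path: the blind forecast that the transition state would be late does not hold: the saddle point is central. On the height of the barrier: the blind forecast of 35.0 kcal/mol for the barrier in electronic energy above the minimum at the reactant end of the path at ωB97M-V/def2-TZVP//B3LYP-D3(BJ)/def2-SVP in the gas phase came out 20.6 kcal/mol too low.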